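We start at the reactant end of the path, with every bond as drawn on the board: `CC[C:5]#[N+:1][N-:4]C.CO/[CH:7]=[CH:9]/C>>CC[C:5]1=[N:1][N:4](C)[C@H:9](C)[C@H:7]1OC`. As drawn, from left to right, this step is a 1,3-dipolar cycloaddition of a nitrile imine to an alkene.

Let us read the left side slowly. One molecule has an ethyl group on C5, and C5 is triply bonded to N1. N1 carries the formal positive charge and is joined to N4, which carries the formal negative charge and a methyl group. The other molecule has a double bond between C7 and C9, with a methoxy group on C7 and a methyl group on C9.

Now the right side. We count a five-membered ring, running C5, N1, N4, C9, C7 and back to C5. The formal charges are gone, and the ethyl, methoxy and both methyl groups stay on the atoms that held them. Two bonds form: C5-C7 and N4-C9. The bond C7-C9 drops to a single bond, and C5-N1 is drawn double on this side. So C5 bonds to the carbon with the methoxy group, and N4 bonds to the carbon with the methyl group. That leaves C7 bonded to C5, C9, the methoxy oxygen and one hydrogen, and C9 bonded to N4, C7, its methyl group and one hydrogen. N1 has C5 and N4 as its neighbours, as it had on the left.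

We now leave the drawing, turn to the calculation and fix our terms on the board. Here the level is B3LYP-D3(BJ)/def2-SVP in the gas phase, energies are told in electronic energy and a barrier is measured from the complex of the two partners, save where something else is named. The charges are IAO charges and the bond orders are of Wiberg's kind, in the IAO basis.

Our attention goes to the two pairs of atoms that the new bonds join, C5 with C7 and N4 with C9. Where on the path does the transition state lie? The transition state lies at 30% of the stretch of the path in which the bonds change. We look there at C5-C7 and N4-C9: 30% into the stretch of the path in which the bonds change, the electronic energy at B3LYP-D3(BJ)/def2-SVP in the gas phase stands at 13.2 kcal/mol above the complex of the two partners; C5-C7 is 2.24 Å long (bond order 0.27), N4-C9 is 2.46 Å long (0.21).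

How high does the transition state stand? The calculation gives a 13.2 kcal/mol barrier at B3LYP-D3(BJ)/def2-SVP in the gas phase, in electronic energy, above the complex of the two partners. On the board right beside it we write a 14.7 kcal/mol barrier at ωB97M-V/def2-TZVP//B3LYP-D3(BJ)/def2-SVP in the gas phase, in electronic energy, above the complex of the two partners.

How far have the two forming bonds come at the transition state? Early or late is judged here by the bond orders: on average the two forming bonds have come 25% of their way at the transition state (early under 40%, late over 60%), which makes it early; the place on the way, in per cent of the stretch, is a second measure.

We go on along the stretch and return to C5-C7 and N4-C9: 76% into the stretch of the path in which the bonds change, the electronic energy at B3LYP-D3(BJ)/def2-SVP in the gas phase stands at 17.1 kcal/mol below the complex of the two partners; C5-C7 is 1.63 Å long (bond order 0.89), N4-C9 is 2.00 Å long (0.71). In the calculation, the point at 76% of that stretch is not the path's end: its energy stands 36.8 kcal/mol above the minimum at the product end of the path. For the whole step we have a reaction energy of -53.9 kcal/mol at B3LYP-D3(BJ)/def2-SVP in the gas phase, in electronic energy, between the minima at the two ends of the path.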